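What does the forecaster have on the board? It sees the structures, the bonds that change, the level, the medium and the question asked, and it sees no number from the calculation. Let us write the same thing up: `C[CH:7](C)[C:4](N)=[C:8](N)[NH2:6]>>[H]/[N:6]=[C:8](\N)[C:4](N)=[C:7](C)C.[H][H]`.

Reading along the chain, C7 carries two methyl groups and H7, and it is joined to C4. C4 carries an amino group and is double-bonded to C8. C8 carries a second amino group and the nitrogen N6, and H6 is one of the two hydrogens on N6. From the drawing we can say that H7-H6 forms, and that C7-H7 and N6-H6 break. Along the chain, C7-C4 rises to a double bond, C4-C8 drops to a single bond, and C8-N6 rises to a double bond. The reacting atoms H7, C7, C4, C8, N6 and H6 make a ring of six atoms at the transition state.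

The forecaster reasoned that two sigma bonds to hydrogen would be lost and that only the new bond between the hydrogens and one further pi bond would be gained. It expected an endothermic step. It reasoned that the forced cyclic geometry and the two stretching bonds to hydrogen would push the barrier up. It expected the endothermicity to push it up further. The forecaster concluded that an endothermic step should have a late transition state that looks like the products. It expected H7-H6 to be nearly formed there. It expected N6-H6 to be well stretched.

Now we open the calculation. Unless something else is named, an energy here is an electronic energy at B3LYP-D3(BJ)/def2-SVP in the gas phase, and a barrier is counted from the minimum at the reactant end of the path. The path runs in one stage. For the step as a whole we write down a reaction energy of 20.7 kcal/mol in electronic energy between the minima at the two ends of the path at B3LYP-D3(BJ)/def2-SVP in the gas phase. For the climb the calculation gives a 53.0 kcal/mol barrier in electronic energy above the minimum at the reactant end of the path at B3LYP-D3(BJ)/def2-SVP in the gas phase. The blind forecast of 55.0 kcal/mol for the barrier in electronic energy above the minimum at the reactant end of the path at B3LYP-D3(BJ)/def2-SVP in the gas phase came out 2.0 kcal/mol too high, which counts as a hit.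

Next we turn to the geometry, taking the nitrogen side up front. There we begin from N6-H6 at 1.01 Å at the reactant end of the path, and the optimised structure then has N6-H6 at 1.38 Å at the transition state. The forecast of 1.40 Å for N6-H6 came out 0.02 Å too long, which counts as a hit.

Now the new bond between the hydrogens. We take as our reference H7-H6 at 0.77 Å at the product end of the path, and beside it we set H7-H6 at 0.98 Å at the transition state. The forecast of 1.02 Å for H7-H6 came out 0.04 Å too long, which counts as a hit.

On the carbon side the board gets C7-H7 at 1.11 Å at the reactant end of the path, and then C7-H7 at 1.71 Å at the transition state.

To go beyond distances we need a common measure. By bond order is meant the Wiberg bond order in the IAO basis, by charge the IAO charge. For the three bonds that involve the departing hydrogens we find an H7-H6 bond order of 0.49 at the transition state, an N6-H6 bond order of 0.42 and a C7-H7 bond order of 0.30. Along the heavy-atom chain the same structure carries a C7-C4 bond order of 1.40, a C4-C8 bond order of 1.25 and a C8-N6 bond order of 1.43. The bond order of N6-H6 at the transition state, 0.42, is larger than that of C7-H7, 0.30.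

The charges belong on the board as pairs, each atom beside itself. On the hydrogen coming off carbon we compare 0.10 e on H7 at the reactant end of the path with -0.13 e on H7 at the transition state. On its partner from nitrogen we compare 0.25 e on H6 at the reactant end of the path with 0.13 e on H6 at the transition state. The carbon that gives up its hydrogen has -0.09 e on C7 at the reactant end of the path beside 0.06 e on C7 at the transition state. The nitrogen has -0.51 e on N6 at the reactant end of the path beside -0.48 e on N6 at the transition state.

How far has each bond come? H7-H6 stands at 50% of its change in bond order; N6-H6 stands at 56% of its change in bond order; C7-H7 stands at 68% of its change in bond order. The three forming and breaking bonds have made 58% of their change in bond order on average, and the step has a synchronicity of 0.91 at the transition state.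

That brings us to the place of the transition state on the path: the blind forecast that the transition state would be late does not hold: the saddle point is central. On the same geometries the more reliable ωB97M-V/def2-TZVP gives this step a barrier of 60.3 kcal/mol.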